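Look at this step with me: `C=[CH:5]CC1C=C1.N=[C:7]=[NH:6]>>[H]/N=[C:7](/[NH2:6])[C:5](=C)CC1C=C1`. What changes in this step is this: a carbon-carbon bond forms, a hydrogen-nitrogen bond forms, a carbon-hydrogen bond breaks and a carbon-nitrogen double bond becomes a single bond; the class of this step holds steps that start from two molecules, taken from a public data set and computed anew, that share one pattern of such changes with it. Of a structure only the changing bonds, and which of them have an atom in common, decide on membership; 10 non-hydrogen atoms is the largest member's size.

The bonds you have to make are C7-C5 and N6-H5, and the one you have to break is C5-H5. Where do these atoms sit? You start from two molecules. One is an alkene that carries a cyclopropene: C5 is the inner carbon of a vinyl group, and it bears H5, a double bond to a terminal methylene, and a methylene link to the saturated carbon of a three-membered carbon ring with one double bond of its own. The other is the parent carbodiimide: C7 is its central carbon, double-bonded to two nitrogens, each of which bears one hydrogen, and N6 is one of those nitrogens. C7-N6 drops to a single bond. What do the reacting atoms do at the saddle point? There C5, H5, N6 and C7 form a ring of four atoms. And the product? It is an amidine, in which the new C7-C5 bond links the two molecules. C7 now bears C5, the amino nitrogen N6 and an imine nitrogen; N6 bears two hydrogens, the former H5 among them; and C5 bears C7, the terminal methylene and the link to the ring.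

The geometries come from B3LYP-D3(BJ)/def2-SVP; the barriers, electronic energies in the gas phase, count from the separated molecules. +6.4 kcal/mol: by so much this step's barrier moves from B3LYP-D3(BJ)/def2-SVP, 55.8 kcal/mol, to ωB97M-V/def2-TZVP, 62.2 kcal/mol. Of its class 76 steps are computed alike: for them that move has a median of +3.7 kcal/mol, and eight of ten lie between +1.5 kcal/mol and +6.8 kcal/mol: this step lies inside that span. For a next step computed alike expect the barrier at ωB97M-V/def2-TZVP within 3.1 kcal/mol of its barrier at B3LYP-D3(BJ)/def2-SVP plus the class's median: it held in eight of ten or more of these steps. Taken as it is, this step's barrier at B3LYP-D3(BJ)/def2-SVP misses the one at ωB97M-V/def2-TZVP by 6.4 kcal/mol; once the median is added the distance is 2.7 kcal/mol (the sum: 59.5 kcal/mol): within the allowance. This step belongs to the 76 steps counted.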